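Which bonds change, and between which named atoms, in the step `[BH3-:7][NH3+:8].COCC[C:3](C)=[O:9]>>[BH2:7][NH2:8].COCC[C@@H:3](C)[OH:9]`? On the left, C3 of `COCC[C:3](C)=[O:9]` carries a methyl group, a two-carbon chain ending in a methoxy group, and a double bond to O9, while `[BH3-:7][NH3+:8]` joins B7, with a formal negative charge and three hydrogens, among them H7, to N8, with a formal positive charge and three hydrogens, among them H8. As drawn, from left to right, this step is a transfer of two hydrogens from an amine borane to a carbonyl group. On the right stand `[BH2:7][NH2:8]`, with two hydrogens on B7, two on N8 and no formal charge on either atom, and the alcohol `COCC[C@@H:3](C)[OH:9]`. H7 passes from B7 to C3: B7-H7 breaks and H7-C3 forms. H8 passes from N8 to O9: H8-N8 breaks and H8-O9 forms. C3-O9 drops to a single bond, and O9 is now a hydroxyl oxygen. C3 holds four different groups, the former H7, O9, the methyl group and the methoxy-bearing chain, and is drawn as one defined stereocentre. The comparison is of electronic energies in the gas phase; by reaction energy is meant the difference between the separate, relaxed molecules of the two sides; both levels are run on one set of geometries, from B3LYP-D3(BJ)/def2-SVP. This step's reaction energy is -23.9 kcal/mol at M06-2X/def2-TZVP and -21.7 kcal/mol at ωB97M-V/def2-TZVP: a shift of +2.2 kcal/mol. Over 296 counted steps of this class, the shift has a median of +2.3 kcal/mol, eight of ten from +2.0 kcal/mol to +2.7 kcal/mol; this step is among those counted and lies inside that span. For a further step in this class, the class's rule gives its reaction energy at ωB97M-V/def2-TZVP as the one at M06-2X/def2-TZVP plus 2.3 kcal/mol, give or take 0.4 kcal/mol (how far the span above reaches from its median); such a margin covers the move from one level to the other and says nothing of the error left at the second. For this step the rule yields -23.9 kcal/mol plus 2.3 kcal/mol, that is -21.6 kcal/mol; the calculation at ωB97M-V/def2-TZVP has -21.7 kcal/mol, 0.1 kcal/mol away, inside the margin.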